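`CC(C)(C)/[CH:2]=[CH:9]/[CH2:4][Si:7](F)(F)F>>CC(C)(C)[C@H:2]([CH:9]=[CH2:4])[Si:7](F)(F)F`

`C/[CH:2]=[CH:9]/[CH2:4][Si:7](F)(F)F>>C[C@H:2]([CH:9]=[CH2:4])[Si:7](F)(F)F`

Read from left to right, both reactions drawn here are of one class: each is a 1,3-silyl shift of an allylsilane.

The tert-butyl member and the methyl member share one reacting skeleton: a chain of three carbon atoms, C2, C9 and C4, with the silicon atom Si7 attached at C4. Si7 bears three fluorine atoms, and these stay on it in both reactions. Each reactant is an open-chain alkene with a double bond C9-C2, drawn trans, and a methylene carbon C4 that links C9 to the trifluorosilyl group. In both reactions the new bond Si7-C2 forms and Si7-C4 breaks. C9-C2 drops to a single bond, and C4-C9 rises to a double bond. The one group that differs sits on C2: a tert-butyl group in the tert-butyl member, a methyl group in the methyl member. C2 is the carbon that takes up silicon, and the changed group stands directly on this reacting atom. The products are terminal alkenes, with C4 as the methylene end of a vinyl group on C2. In each product C2 holds four different substituents, namely hydrogen, the trifluorosilyl group, the vinyl group and the member's own group, and it is drawn as a stereocentre.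

Each structure is the one optimised at B3LYP-D3(BJ)/def2-SVP, whatever the level of its energy; a gap is called only where it is larger than 1.0 kcal/mol; for either member a barrier is the height above the reactant at its lowest located minimum; the barriers are given in electronic energy, in the gas phase.

At B3LYP/def2-SVP the calculation gives 48.0 kcal/mol for the tert-butyl member and 48.5 kcal/mol for the methyl member; with 0.5 kcal/mol between the two, the barriers are too close to call.

At B3LYP-D3(BJ)/def2-SVP the barrier is 45.8 kcal/mol for the tert-butyl member and 47.1 kcal/mol for the methyl member; the gap is 1.3 kcal/mol, and the lower barrier is the tert-butyl member's.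

The change from B3LYP/def2-SVP to B3LYP-D3(BJ)/def2-SVP moves the tert-butyl member's barrier by -2.2 kcal/mol and the methyl member's by -1.4 kcal/mol; the gap between the two, counted as the methyl member's barrier less the tert-butyl member's, changes from +0.5 kcal/mol to +1.3 kcal/mol, by 0.8 kcal/mol.

Among 257 counted pairs that 198 reactions of the class form, by size, the median move is 2.0 kcal/mol for a barrier and 0.4 kcal/mol for a gap, and eight gaps of ten move by 0.9 kcal/mol or less; taken over the 167 pairs whose gap is called at B3LYP/def2-SVP: the same order at B3LYP-D3(BJ)/def2-SVP in 152, the other order in none, too close to call in 15; this pair is one of those counted.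

If a further pair of this class is in question, the gap at B3LYP-D3(BJ)/def2-SVP is usually found within 0.9 kcal/mol of the gap at B3LYP/def2-SVP; a barrier by itself moves by 2.0 kcal/mol in the median, at least twice as far as a gap (0.4 kcal/mol); the 0.9 kcal/mol comes from the spread of the gaps' moves and says nothing of the error of either level.

Worked on this pair: a move of 0.8 kcal/mol, within the allowance of 0.9 kcal/mol; too close to call at B3LYP/def2-SVP, the pair's order is called at B3LYP-D3(BJ)/def2-SVP: the tert-butyl member has the lower barrier.

How often such an estimate holds was counted on some computed cases of the class; for further cases it may hold less often.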